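The question is what happens to the bonds in the step `C[CH2:4][C@H:9](O)[C@@H:3](N)[CH:1]=O>>N/[CH:3]=[CH:9]/O.C[CH2:4][CH:1]=O`, and what barrier the calculation gives for it. Here C4-C1 has to be made, C9-C4 and C3-C1 have to be broken, and C9-C3 has to become a double bond. The steps of its class are taken from two public data sets and computed anew: those in which the same pattern of bonds between the same elements forms, breaks and changes in order.

The reactant `C[CH2:4][C@H:9](O)[C@@H:3](N)[CH:1]=O` is an open-chain aldehyde of five carbons. C1 is the aldehyde carbon, bearing one hydrogen and a doubly bonded oxygen. C3 is joined to C1 and bears an amino group and one hydrogen. C9 is joined to C3 and bears a hydroxyl group and one hydrogen. C4 is a methylene carbon joined to C9, and it carries the terminal methyl group, which takes no part in any bond change. C3 and C9 are adjacent stereocentres, each drawn with a defined configuration. The four labelled carbons make one unbranched run, C1, C3, C9, C4, and each of its three links changes in this step.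

C4-C1 forms between the two ends of that run, and the reacting atoms form a ring of four atoms at the saddle point. C9-C4 breaks, and C3-C1 breaks. Every hydrogen stays on its atom. Two molecules result. The first, `C[CH2:4][CH:1]=O`, is propanal: C1 keeps its hydrogen and its oxygen and now bears C4, with its methyl group, in place of C3. In the second, `N/[CH:3]=[CH:9]/O`, C9-C3 rises to a double bond, with the amino group on C3 and the hydroxyl group on C9, drawn trans across that bond.

On geometries from B3LYP-D3(BJ)/def2-SVP throughout: electronic energies in the gas phase, with barriers from the minimum at the reactant end of the path. The barrier of this step: 80.8 kcal/mol at M06-2X/def2-TZVP; 81.0 kcal/mol at ωB97M-V/def2-TZVP; the move, +0.2 kcal/mol. Eight of ten of the 413 steps of its class computed alike show a move between -0.9 kcal/mol and +1.7 kcal/mol, with a median of +0.6 kcal/mol: this step lies inside that span. For a next step of this class computed alike: add the class's median to the barrier at M06-2X/def2-TZVP and allow for 1.5 kcal/mol: in eight of ten or more of these steps the sum lay that near the barrier at ωB97M-V/def2-TZVP. For this step too the sum came within the allowance: 81.4 kcal/mol, 0.4 kcal/mol from its barrier at ωB97M-V/def2-TZVP; without the median added the miss is 0.2 kcal/mol; this step is itself among the 413 steps counted.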